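Start with the groups on the drawing. The diene `FC(F)(F)[C:6]([CH:4]=[CH2:7])=[CH2:8]` carries a trifluoromethyl group on C6, and the imine `C/[N:1]=[CH:9]/C1OCCO1` has a methyl group on N1 and a five-membered ring with two oxygens on C9. In the methyl member the diene is `C[C:6]([CH:4]=[CH2:7])=[CH2:8]`, with a methyl group on C6, and the imine stays as it was. The trifluoromethyl member goes as `FC(F)(F)[C:6]([CH:4]=[CH2:7])=[CH2:8].C/[N:1]=[CH:9]/C1OCCO1>>C[N:1]1[CH2:8][C:6](C(F)(F)F)=[CH:4][CH2:7][C@H:9]1C1OCCO1`. Two bonds form, C7-C9 and C8-N1, and a six-membered ring closes. C6 gains no new bond itself, but it sits right next to C8, one of the two diene carbons that does. C7 is the other diene end, and C9 is the imine carbon that holds the oxygen ring. The one change therefore sits beside a reacting atom and stays off the new bonds.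

From these structures the forecaster reasoned that the main interaction would run from the occupied orbital of the diene into the vacant orbital of the imine. A methyl group on C6 should feed electron density into the diene and make it the better partner. A trifluoromethyl group on C6 should pull density out of the diene and weaken that interaction. The forecaster expected the methyl member to have the lower barrier and guessed a figure for the gap.

The level is ωB97M-V/def2-TZVP//B3LYP-D3(BJ)/def2-SVP in the gas phase, the energies are given in electronic energy and a barrier is counted from the separated molecules, unless something else is named. The blind forecast that the methyl member would have the lower barrier does not hold: the barrier in electronic energy above the separated molecules at ωB97M-V/def2-TZVP//B3LYP-D3(BJ)/def2-SVP in the gas phase for the trifluoromethyl member, 21.7 kcal/mol, is lower than that for the methyl member, 26.1 kcal/mol. As for the size of the effect, the blind forecast of 2.0 kcal/mol for the gap by which the methyl member would lie below the other, both barriers taken in electronic energy above the separated molecules at ωB97M-V/def2-TZVP//B3LYP-D3(BJ)/def2-SVP in the gas phase, came out 6.4 kcal/mol too large. Taken from one member to the other, the barrier in electronic energy above the separated molecules at ωB97M-V/def2-TZVP//B3LYP-D3(BJ)/def2-SVP in the gas phase of the trifluoromethyl member lies 4.4 kcal/mol below that of the methyl member.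

What do the two transition states look like? Each is endo, with the reacting atoms in a ring of six. By bond order is meant the Wiberg bond order in the IAO basis, by charge the IAO charge, at B3LYP-D3(BJ)/def2-SVP. The transition state is early in both members.

The group on C6 stands next to C8. The bond to ask about now is C8-N1. The two members are about the same in the share of its change in bond order that C8-N1 has made, the charge on C7 and the charge on C9, all at the transition state. That leaves the other new bond, C7-C9, at the opposite end of the diene. The share of its change in bond order that C7-C9 has made at the transition state of the trifluoromethyl member, 35%, is smaller than that at the transition state of the methyl member, 43%. Within the trifluoromethyl member, C8-N1 and C7-C9 are about equally far along at the transition state of the trifluoromethyl member.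

Now the atoms of the forming C8-N1 bond. At the nitrogen, the charge on N1 at the transition state of the methyl member, -0.30 e, is more negative than that at the transition state of the trifluoromethyl member, -0.27 e. The carbon partner C8 carries -0.20 e on C8 at the transition state of the methyl member and -0.18 e on C8 at the transition state of the trifluoromethyl member.

Both paths end in the closed ring. The reaction energy in electronic energy between the separate, relaxed molecules of the two sides at ωB97M-V/def2-TZVP//B3LYP-D3(BJ)/def2-SVP in the gas phase for the methyl member, -35.1 kcal/mol, is higher than that for the trifluoromethyl member, -39.1 kcal/mol. One last pair of barriers comes from the method that supplied the geometries: the barrier in electronic energy above the separated molecules at B3LYP-D3(BJ)/def2-SVP in the gas phase for the trifluoromethyl member, 13.4 kcal/mol, is lower than that for the methyl member, 18.1 kcal/mol.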